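`C[C:8](C)=[N+:1]=[N-:3].C/[CH:6]=[CH:5]/C>>C[C:8]1(C)[N:1]=[N:3][C@H:5](C)[C@H:6]1C`

`C[C:8](C)=[N+:1]=[N-:3].C/[CH:5]=[CH:6]/[N+](=O)[O-]>>C[C:8]1(C)[N:1]=[N:3][C@@H:5](C)[C@@H:6]1[N+](=O)[O-]`

Read from left to right, both reactions drawn here are of one class: each is a 1,3-dipolar cycloaddition of a diazo compound to an alkene.

One group differs between the two structures: C6 carries a methyl group in the methyl member and a nitro group, attached through its nitrogen, in the nitro member. The diazo compound is the same in both: C8 carries two methyl groups and is double-bonded to N1, which has the formal plus charge, and N1 is double-bonded to the end nitrogen N3, which has the formal minus charge. The other partner is a trans alkene with C5 and C6 as its double-bond carbons, and C5 bears a methyl group in each member. In both reactions C8-C6 forms and N3-C5 forms. Nothing breaks off: C8-N1 drops to a single bond and C6-C5 drops to a single bond. The changed group stands on C6, an atom that takes on a new bond, directly at the reacting site. Each product is a five-membered ring made of C8, N1, N3, C5 and C6, with a double bond between N1 and N3. In the ring, C8 keeps its two methyl groups, C5 its methyl group, and C6 its methyl or nitro group.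

The zero of both barriers is the separated molecules; one set of geometries, from B3LYP-D3(BJ)/def2-SVP, serves both levels; a gap is called only where it is larger than 1.0 kcal/mol; all barriers here are electronic energies in the gas phase.

The barriers at M06-2X/def2-TZVP are 16.9 kcal/mol for the methyl member and 6.0 kcal/mol for the nitro member; the gap is 10.9 kcal/mol, and the lower barrier is the nitro member's.

At ωB97M-V/def2-TZVP the calculation gives 15.3 kcal/mol for the methyl member and 5.2 kcal/mol for the nitro member: the nitro member has the lower one, by 10.1 kcal/mol.

The change from M06-2X/def2-TZVP to ωB97M-V/def2-TZVP moves the methyl member's barrier by -1.6 kcal/mol and the nitro member's by -0.8 kcal/mol; the gap, the nitro member's barrier less the methyl member's, goes from -10.9 kcal/mol to -10.1 kcal/mol: a move of 0.8 kcal/mol.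

For the 131 pairs counted in this class, which 148 reactions make up, a gap moves by 0.3 kcal/mol in the median where a barrier moves by 1.2 kcal/mol (sizes alone), and by 0.6 kcal/mol or less in eight pairs of ten; 109 of the pairs have a gap that is called at M06-2X/def2-TZVP: at ωB97M-V/def2-TZVP the order is kept in 108 of these, turned round in none and too close to call in 1; the count holds this pair too.

Where a further pair of the class comes in, what the gap is at M06-2X/def2-TZVP serves as the estimate at ωB97M-V/def2-TZVP, and 0.6 kcal/mol is what eight of ten keep within; a single barrier is another matter: its median move, 1.2 kcal/mol, is at least twice the gap's, 0.3 kcal/mol; these numbers are on the change of level alone, not on how true either level is.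

Here the gap moves by 0.8 kcal/mol and so lies beyond the 0.6 kcal/mol that eight of ten keep; and the order stands: the lower barrier is the nitro member's at M06-2X/def2-TZVP and at ωB97M-V/def2-TZVP.

How often such an estimate holds was counted on some computed cases of the class; for further cases it may hold less often.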